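In `CS/[CH:4]=[CH:1]/[CH:2]=[CH2:8].c1cc(C[CH:5]=[O:7])ccn1>>CS[C@@H:4]1[CH:1]=[CH:2][CH2:8][O:7][C@@H:5]1Cc1ccncc1`, two new bonds have to be made: C4-C5 and C8-O7. No bond breaks outright. C5-O7 drops to a single bond, C4-C1 drops to a single bond, C2-C8 drops to a single bond, and C1-C2 rises to a double bond. C4 and C8 are the two ends of the diene `[CH2:8]=[CH:2]/[CH:1]=[CH:4]/SC`, with the sulfur substituent on C4. C5 and O7 are the carbon and the oxygen of the aldehyde group of `O=CCc1ccncc1`. The product `CS[C@@H:4]1[CH:1]=[CH:2][CH2:8][O:7][C@@H:5]1Cc1ccncc1` contains a new six-membered ring with one oxygen in it, and its carbon-carbon double bond lies between C1 and C2. The step drawn here, read from left to right, is a hetero-Diels-Alder reaction of a diene with a heterodienophile.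

The saddle point and the minima on both sides were optimised at B3LYP-D3(BJ)/def2-SVP, and every other level named below is a single point on those geometries. At the saddle point the reacting atoms form a ring of six atoms, and the transition state is endo. How high is the barrier at the level of the geometry itself? How far does the number differ when the basis set is exchanged, and how far when the functional is exchanged? Unless something else is named, an energy here is an electronic energy at B3LYP-D3(BJ)/def2-SVP in the gas phase and a barrier is counted from the separated molecules. For this step the calculation finds a barrier that comes to 16.8 kcal/mol in electronic energy above the separated molecules at B3LYP-D3(BJ)/def2-SVP in the gas phase. The two ends of the step are linked by a -28.9 kcal/mol reaction energy in electronic energy between the separate, relaxed molecules of the two sides at B3LYP-D3(BJ)/def2-SVP in the gas phase.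

Next comes B3LYP-D3(BJ)/def2-TZVP, with the functional kept and the basis set exchanged. Its single points yield a barrier that comes to 21.9 kcal/mol in electronic energy above the separated molecules at B3LYP-D3(BJ)/def2-TZVP//B3LYP-D3(BJ)/def2-SVP in the gas phase. The reaction is assigned a -20.3 kcal/mol reaction energy in electronic energy between the separate, relaxed molecules of the two sides at B3LYP-D3(BJ)/def2-TZVP//B3LYP-D3(BJ)/def2-SVP in the gas phase. On these geometries, in electronic energy in the gas phase, the change from B3LYP-D3(BJ)/def2-SVP to B3LYP-D3(BJ)/def2-TZVP//B3LYP-D3(BJ)/def2-SVP raises the barrier, counted from the separated molecules, by 5.1 kcal/mol.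

Then comes ωB97X-D/def2-SVP, with the basis set of the geometry's level kept and the functional exchanged. These single points yield a barrier that comes to 20.7 kcal/mol in electronic energy above the separated molecules at ωB97X-D/def2-SVP//B3LYP-D3(BJ)/def2-SVP in the gas phase. For the reaction they yield a -34.2 kcal/mol reaction energy in electronic energy between the separate, relaxed molecules of the two sides at ωB97X-D/def2-SVP//B3LYP-D3(BJ)/def2-SVP in the gas phase. For this saddle point, in electronic energy in the gas phase, the change from B3LYP-D3(BJ)/def2-SVP to ωB97X-D/def2-SVP//B3LYP-D3(BJ)/def2-SVP raises the barrier, counted from the separated molecules, by 3.9 kcal/mol. Outside that comparison, ωB97M-V/def2-TZVP, which benchmarks usually find more accurate, gives this step a barrier of 23.7 kcal/mol and a reaction energy of -28.9 kcal/mol on the same geometries.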